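Look at what sits on the reacting atoms in `Cc1cccc([C:4]#[N+:6][S-:5])c1.C[C:7]#[CH:2]>>Cc1cccc(-[c:4]2[n:6][s:5][c:7](C)[cH:2]2)c1`. As drawn, from left to right, this step is a 1,3-dipolar cycloaddition of a nitrile sulfide to an alkyne. On the left you have two molecules. What does the nitrile sulfide carry? C4 bears a benzene ring with a methyl group meta to C4, and a triple bond joins C4 to N6. N6 has a formal positive charge, and S5, bonded to N6, has a formal negative charge. The partner is propyne, where you find one hydrogen on C2, a methyl group on C7, and a triple bond between the two, C2-C7. Which bonds are new on the product side? Two of them: C4-C2 and S5-C7. Now look at the two ends of propyne: C2, with its hydrogen, is joined to C4, with its aryl ring, and C7, with its methyl group, is joined to S5. And which bonds are gone? Neither triple bond remains. On the right stands a single molecule, an isothiazole, which is a five-membered ring with nitrogen and sulfur side by side. It carries no formal charges. The comparison is of electronic energies in the gas phase; a reaction energy is the difference between the separate, relaxed molecules of the two sides; the geometries come from B3LYP-D3(BJ)/def2-SVP and stay the same at both levels. For this step the calculation gives a reaction energy of -71.5 kcal/mol at B3LYP/def2-SVP and of -78.8 kcal/mol at B3LYP-D3(BJ)/def2-SVP, a shift of -7.3 kcal/mol. In this class, with 396 steps counted, shifts run from -10.6 kcal/mol to -7.0 kcal/mol in eight cases of ten, with a median of -8.8 kcal/mol; this step, one of those counted, lies inside that span. On a further step of the class, the estimate of the reaction energy at B3LYP-D3(BJ)/def2-SVP is the value at B3LYP/def2-SVP less 8.8 kcal/mol; 1.8 kcal/mol is the margin (how far that span reaches from its median); the margin is on the shift between the two levels alone, not on how accurate either level is. Applied to this step, the rule turns -71.5 kcal/mol into -80.3 kcal/mol (less 8.8 kcal/mol), against -78.8 kcal/mol at B3LYP-D3(BJ)/def2-SVP; the difference, 1.5 kcal/mol, is inside the margin.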